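The question is how high the barrier of the step `c1coc(/[C:2](=[CH:3]\CCC[CH:4]=[CH2:8])[CH:7]=[CH2:1])c1>>c1coc([C:2]2=[CH:7][CH2:1][CH2:8][C@@H:4]3CCC[C@@H:3]32)c1` stands, and how far that number differs when the same structures are taken to other levels of theory.

C2 carries the furan ring and stands between C3 and C7. C3 is double-bonded to C2, and C7 is double-bonded to the terminal methylene carbon C1. A chain of three methylene groups runs from C3 to C4, and C4 is double-bonded to the terminal methylene carbon C8. Two bonds form, C3-C4 and C1-C8. As drawn, C3-C2, C7-C1 and C4-C8 each drop to a single bond, and C2-C7 rises to a double bond. The product has a six-membered ring of C1, C2, C3, C4, C7 and C8, and a five-membered ring of C3, C4 and the three methylene groups, with the furan ring still on C2.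

As drawn, from left to right, this step is an intramolecular Diels-Alder reaction.

The saddle point and the minima on both sides were optimised at B3LYP-D3(BJ)/def2-SVP, and every other level here is a single point on those geometries. The saddle point is cis: the two rings meet at C3-C4, and the ring fusion there is cis. What does each of the other levels do to the barrier, and what number does each one give? Throughout, the level is B3LYP-D3(BJ)/def2-SVP in the gas phase, the energies are given in electronic energy and a barrier is counted from the reactant at its lowest located minimum, unless something else is named.

Begin with the shifts, taking the level that keeps the basis set of the geometry's own level: with B3LYP-D3(BJ)/def2-SVP as the reference, B3LYP/def2-SVP//B3LYP-D3(BJ)/def2-SVP gives a barrier, counted from the reactant at its lowest located minimum, that is 5.5 kcal/mol higher, in electronic energy in the gas phase. Next comes a level with the same functional name and a different basis set, where with B3LYP-D3(BJ)/def2-SVP as the reference, B3LYP/6-31G(d)//B3LYP-D3(BJ)/def2-SVP gives a barrier, counted from the reactant at its lowest located minimum, that is 5.5 kcal/mol higher, in electronic energy in the gas phase (this shift includes the effect of dropping the dispersion correction). The remaining level differs in both parts of its name, and with B3LYP-D3(BJ)/def2-SVP as the reference, M06-2X/6-311+G(d,p)//B3LYP-D3(BJ)/def2-SVP gives a barrier, counted from the reactant at its lowest located minimum, that is 3.3 kcal/mol higher, in electronic energy in the gas phase.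

Now the barriers themselves, in the same order. The geometry's own level stands at the head of the list, with a barrier that comes to 22.7 kcal/mol in electronic energy above the reactant at its lowest located minimum at B3LYP-D3(BJ)/def2-SVP in the gas phase. The first single point yields a barrier that comes to 28.2 kcal/mol in electronic energy above the reactant at its lowest located minimum at B3LYP/def2-SVP//B3LYP-D3(BJ)/def2-SVP in the gas phase. The second yields a barrier that comes to 28.2 kcal/mol in electronic energy above the reactant at its lowest located minimum at B3LYP/6-31G(d)//B3LYP-D3(BJ)/def2-SVP in the gas phase. The third yields a barrier that comes to 26.0 kcal/mol in electronic energy above the reactant at its lowest located minimum at M06-2X/6-311+G(d,p)//B3LYP-D3(BJ)/def2-SVP in the gas phase.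

How do the two ends of the step compare at each level? The geometry's own level gives a reaction energy that comes to -39.2 kcal/mol in electronic energy between the reactant and the product, each at its lowest located minimum at B3LYP-D3(BJ)/def2-SVP in the gas phase. The first single point yields a reaction energy that comes to -36.2 kcal/mol in electronic energy between the reactant and the product, each at its lowest located minimum at B3LYP/def2-SVP//B3LYP-D3(BJ)/def2-SVP in the gas phase. The second yields a reaction energy that comes to -36.3 kcal/mol in electronic energy between the reactant and the product, each at its lowest located minimum at B3LYP/6-31G(d)//B3LYP-D3(BJ)/def2-SVP in the gas phase. The third yields a reaction energy that comes to -40.7 kcal/mol in electronic energy between the reactant and the product, each at its lowest located minimum at M06-2X/6-311+G(d,p)//B3LYP-D3(BJ)/def2-SVP in the gas phase.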